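`COc1ccccc1[C:4]1([C:8](=O)[N:5]=[N+:7]=[N-:1])CC1`

Study notes, one step. Start at C4 and its neighbours. C4 is a member of a three-membered carbon ring, with two methylene carbons as its ring partners. Outside that ring it carries a benzene ring and C8. The benzene ring has a methoxy group ortho to C4, on the ring carbon right beside the one joined to C4. C8 is a carbonyl carbon, and its other single bond goes to N5, the inner end of an azide group. Drawn out: `COc1ccccc1[C:4]1([C:8](=O)[N:5]=[N+:7]=[N-:1])CC1>>COc1ccccc1[C:4]1([N:5]=[C:8]=O)CC1.[N:7]#[N:1]`. As drawn, from left to right, this step is a Curtius rearrangement.

Left side, one molecule: an acyl azide. Its azide chain runs N5, N7, N1, with a double bond between each neighbouring pair, a formal plus charge on N7 and a formal minus charge on N1. Right side, two molecules. One is an isocyanate: C4 holds N5, and N5 is doubly bonded to C8, which also has a double bond to oxygen. The other is dinitrogen, N7 and N1 joined by a triple bond. Neither molecule on the right carries a formal charge.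

As drawn, one bond forms and two break. C4-N5 is the new bond. C4-C8 is lost, and N5-N7 is lost as well. C8-N5 rises to a double bond. N5 has C8 and N7 as neighbours on the left, C8 and C4 on the right.

The comparison is of electronic energies in the gas phase; by reaction energy is meant the difference between the separate, relaxed molecules of the two sides; the geometries come from B3LYP-D3(BJ)/def2-SVP and stay the same at both levels. The reaction energy of this step is -41.4 kcal/mol at B3LYP-D3(BJ)/def2-SVP, -50.6 kcal/mol at ωB97M-V/def2-TZVP, a shift of -9.2 kcal/mol. Among the 224 steps counted for this class, the median shift is -9.1 kcal/mol, with eight of ten between -9.6 kcal/mol and -8.6 kcal/mol; this step is among those counted and lies inside that span. Given a further step of the class, the reaction energy at ωB97M-V/def2-TZVP is estimated as the one at B3LYP-D3(BJ)/def2-SVP less 9.1 kcal/mol, give or take 0.5 kcal/mol (how far that span reaches from its median); it is the shift's spread that the margin measures: how near either level comes to the true value is another matter. For this step the rule yields -41.4 kcal/mol less 9.1 kcal/mol, that is -50.5 kcal/mol; the value computed at ωB97M-V/def2-TZVP is -50.6 kcal/mol; the two values lie 0.1 kcal/mol apart, inside the margin.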